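The azine `[cH:8]1[cH:5][n:1][n:7][cH:3][n:9]1` is a six-membered ring with three nitrogens, N1, N7 and N9. N1 and N7 stand next to each other, C3 lies between N7 and N9, and C5 lies between N1 and C8. The alkene `COC(=O)[C:4](CO)=[CH2:10]` has a methylene end, C10, double-bonded to C4, and C4 bears an ester group and a hydroxymethyl group. The step as drawn is `[cH:8]1[cH:5][n:1][n:7][cH:3][n:9]1.COC(=O)[C:4](CO)=[CH2:10]>>COC(=O)[C@@:4]1(CO)[C@H:3]2[N:7]=[N:1][C@H:5]([CH:8]=[N:9]2)[CH2:10]1`. As drawn, from left to right, this step is a Diels-Alder reaction of an azine with an alkene. Two bonds form, C5-C10 and C3-C4. C10-C4 drops to a single bond, and N1-N7 and C8-N9 each rise to a double bond.

From these structures alone, one would expect an awkward pairing. The forecaster reasoned that the three ring nitrogens would draw density out of the carbon framework. The forecaster argued that the ester group would leave the alkene deficient too, and that the hydroxymethyl group on C4 would do little to compensate. With both partners short of electrons, the barrier should stand above that of a matched pair. The forecaster reasoned that the unsubstituted C10 would reach C5 with little hindrance, while the substituted C4 would have to become quaternary. The forecaster concluded that C5-C10 would form before C3-C4, on a path of one stage. The forecaster inferred from the expected barrier that the transition state would be central.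

The path can now be followed from the reactant end. Here the level is B3LYP-D3(BJ)/def2-SVP in the gas phase, energies are told in electronic energy and a barrier is measured from the complex of the two partners, save where something else is named. By bond order is meant the Wiberg bond order in the IAO basis. The atoms to look at are C5, C10, C3 and C4, and the point at 24% of the stretch of the path in which the bonds change has an electronic energy at B3LYP-D3(BJ)/def2-SVP in the gas phase of 16.9 kcal/mol above the complex of the two partners, with 2.39 Å for C5-C10 (bond order 0.14), 2.48 Å for C3-C4 (0.10).

Where does the transition state lie? The transition state is reached at 54% of the stretch of the path in which the bonds change. As to its position, the blind forecast that the transition state would be central holds: judged by how far the bond changes have come at the transition state, 43% on average (under 40% early, over 60% late), the transition state is central; the per cent of the stretch says where it lies on the way, which is another measure.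

How high does the transition state stand? The calculation gives a 24.4 kcal/mol barrier above the complex of the two partners, in electronic energy at ωB97M-V/def2-TZVP//B3LYP-D3(BJ)/def2-SVP in the gas phase. The path itself has a 23.5 kcal/mol barrier above the complex of the two partners, in electronic energy at B3LYP-D3(BJ)/def2-SVP in the gas phase. The blind forecast of 29.0 kcal/mol for the barrier in electronic energy above the complex of the two partners at B3LYP-D3(BJ)/def2-SVP in the gas phase lies 5.5 kcal/mol over the calculated value.

Do the two new bonds change together or one after the other? C5-C10 reaches half of its change at 55% of the stretch of the path in which the bonds change, and C3-C4 reaches half of its change at 63% of that stretch. The blind forecast that C5-C10 would change before C3-C4 along the path has the numbers leaning in its favour: they put C5-C10 ahead, though not by enough on every measure for a firm call. On the course of the bond changes, the forecast that the path would run in one stage holds: along the path the bonds change in one stage.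

Beyond the transition state the atoms C5, C10, C3 and C4 come up again, and the point at 74% of the stretch of the path in which the bonds change has an electronic energy at B3LYP-D3(BJ)/def2-SVP in the gas phase of 16.9 kcal/mol above the complex of the two partners, with 1.81 Å for C5-C10 (bond order 0.74), 2.02 Å for C3-C4 (0.59). From the point at 74% of that stretch the energy has 21.6 kcal/mol yet to fall to the minimum at the product end of the path. The whole step has a reaction energy of -4.7 kcal/mol between the minima at the two ends of the path, in electronic energy at B3LYP-D3(BJ)/def2-SVP in the gas phase. For steps of this kind the more reliable ωB97M-V/def2-TZVP puts the reaction energy about 6 kcal/mol lower than B3LYP-D3(BJ)/def2-SVP does, which would make it about -11 kcal/mol for this step.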